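`N#CCCC[C:9](CCCC#N)=[O+:3][O-:1].[NH3:2]`

Bonds to track, by label, C9-N2, O1-H2 and N2-H2, in this drawing: `N#CCCC[C:9](CCCC#N)=[O+:3][O-:1].[NH3:2]>>N#CCCC[C:9](CCCC#N)([O:3][OH:1])[NH2:2]`.

The step drawn here, read from left to right, is an addition of an N-H bond across a carbonyl oxide.

The left side holds two molecules. One is the carbonyl oxide `N#CCCC[C:9](CCCC#N)=[O+:3][O-:1]`, in which C9 is double-bonded to O3, O3 carries the formal plus charge and the terminal oxygen O1 carries the formal minus charge. C9 also bears two identical chains, each of three methylene groups ending in a cyano group, and it has no hydrogen of its own. The other molecule is ammonia, `[NH3:2]`, with N2 as its nitrogen and H2 as the one hydrogen that changes partner.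

The right side holds a single molecule, `N#CCCC[C:9]([NH2:2])(CCCC#N)[O:3][OH:1]`. New on this side is C9-N2, which puts an amino group on C9. Also new is O1-H2, which makes the end of the oxygen pair a hydroperoxide group. N2-H2 is gone. C9-O3 drops to a single bond, and C9 now carries four single bonds. H2 ends up on O1, three bonds away from N2 along the open chain through C9 and O3. Neither formal charge of the carbonyl oxide appears in the product, which is drawn neutral.

The level is B3LYP-D3(BJ)/def2-SVP in the gas phase, for geometries and harmonic frequencies too; the class is one in which two molecules become one; for both reaction energies the reactant side's energy is taken off the product side's: a difference between the separate, relaxed molecules of the two sides; each species counts as an ideal gas at 1 atm, 298.15 K; what is called the entropy term is minus the temperature times the change of entropy: plus where entropy is lost, minus where it is gained.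

The electronic reaction energy of this step, -43.0 kcal/mol, becomes -27.8 kcal/mol in free energy: the correction amounts to +15.2 kcal/mol.

The entropy term alone comes to +12.2 kcal/mol: the product is one molecule where two moved and turned freely, and that motion is now vibration; the rest of the correction, +3.0 kcal/mol, is zero-point energy and thermal enthalpy.

Leaving the class aside and counting all 30,148 computed steps in which two molecules become one, none larger than 28 non-hydrogen atoms, the median correction is +18.1 kcal/mol, four in five from +16.0 kcal/mol to +19.8 kcal/mol; without a class to go by, the rule by the count of molecules gives the estimate: the electronic reaction energy plus 18.1 kcal/mol, with a margin of 2.1 kcal/mol. That count is mostly of cycloadditions, though, and a whole class of any kind can lie outside its margin, often at about 15 kcal/mol.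

Narrowed to this class (41 counted steps) the median correction is +15.8 kcal/mol and four in five fall between +13.9 kcal/mol and +17.2 kcal/mol; this step's own correction lies inside that range.

With the class known, add 15.8 kcal/mol to a further step's electronic reaction energy to get the one in free energy, with a margin of 1.9 kcal/mol (how far that range reaches from its median: at least four in five of the counted steps stay within that margin); a margin here is on the correction alone, not on the reaction energy's own accuracy.

On this step the rule by the count of molecules gives -24.9 kcal/mol against -27.8 kcal/mol computed: 2.9 kcal/mol apart, outside the count's margin of 2.1 kcal/mol.

The class's rule yields -43.0 kcal/mol plus 15.8 kcal/mol, that is -27.2 kcal/mol, and leaves 0.6 kcal/mol to the computed -27.8 kcal/mol: inside the class's margin of 1.9 kcal/mol; of the two the class's rule lands nearer.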